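What does the transition state of this step look like, and how high is its barrier?

The reaction as drawn is `FC(S(c1ccc(cc1)N(C[C:9]#[CH:1])Cc1cc2c(cc1)nc(nc2O)C)(=O)=O)(F)F.c1cc(F)ccc1C[N:5]=[N+:3]=[N-:8]>>c1c(N(Cc2cc3c(nc(nc3cc2)C)O)C[c:9]2[n:8][n:3][n:5](Cc3ccc(cc3)F)[cH:1]2)ccc(S(=O)(C(F)(F)F)=O)c1`. The reaction is a cycloaddition of an azide to a terminal alkyne that gives the 1,4-triazole.

The substrate carries a terminal alkyne: C1 bears one hydrogen, and C9 bears a methylene group. That methylene joins a tertiary nitrogen, which also holds a benzene ring with a trifluoromethylsulfonyl group and a second methylene tied to a fused ring system with hydroxy and methyl groups. The fluorobenzyl azide has its three nitrogens in a row: N5 bears the fluorobenzyl methylene, N3 stands in the centre, and N8 is the terminal atom.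

Setting the two sides next to each other, C1-N5 forms and C9-N8 forms. The product holds a new triazole, a ring of five atoms. C1-C9 is a triple bond in the substrate and a ring bond in the product, and N5-N3 and N3-N8 are ring bonds there too.

Two questions are open. How close are N5 to C1 and N8 to C9 in the transition state? How much of the triple bond and of the bonds within the azide remains there? Both energies and geometries were taken from the neural network potential OrbMol v2. The potential approximates ωB97M-V/def2-TZVPD. Energies and geometries both carry a correction from a small network taught on like steps at the potential's target DFT level.

Which of the two new bonds is the shorter at the transition state? C1-N5 at the saddle, 2.12 Å, is shorter than C9-N8, 2.16 Å. Set beside these stand C1-N5 measuring 1.35 Å in the path's last minimum and C9-N8 measuring 1.36 Å in the path's last minimum.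

How much bonding do the two distances carry? Here, GFN2-xTB yielded charges and Wiberg bond orders. The optimised structure has a bond order of 0.27 for C1-N5 at the transition state and a bond order of 0.27 for C9-N8.

And the multiple bonds of the reactants? The alkyne carbons show a bond order of 2.58 for C1-C9 at the saddle point. Within the azide, the same structure has a bond order of 1.47 for N5-N3 and a bond order of 2.09 for N3-N8.

How large is the barrier? For the energies, gas-phase electronic energy is meant, counted from the separate molecules. The calculation gives a 13.7 kcal/mol barrier. A single starting conformer stands behind the barrier.

What energy separates the two sides of the step? Here the computed value is a -79.3 kcal/mol reaction energy between the isolated, relaxed molecules of both sides.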